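The starting material, `O=C[C@@H:7]1[CH2:4][N:2]1[N:5]=O`, holds a three-membered ring of C7, C4 and N2. C7 bears a formyl group and one hydrogen, and the formyl carbon lies outside the ring. C4 is a methylene end with two hydrogens. N2 carries no hydrogen: its third bond runs to N5, and N5 is double-bonded to an oxygen atom. N5 and this oxygen are the nitroso group on the ring nitrogen, and the two nitrogen atoms therefore sit next to each other.

The reaction as drawn is `O=C[C@@H:7]1[CH2:4][N:2]1[N:5]=O>>O=C[CH:7]=[CH2:4].O=[N+:5]=[N-:2]`. As drawn, from left to right, this step is a cheletropic loss of nitrous oxide from an N-nitrosoaziridine.

Reading the two sides against each other, the ring is gone on the right. C7-N2 breaks and C4-N2 breaks. C7 and C4 stay bonded to each other, and N2 stays bonded to N5 alone. C7-C4 rises to a double bond in `[CH2:4]=[CH:7]C=O`, with the formyl group still on C7. N2-N5 rises to a double bond in `[N-:2]=[N+:5]=O`, where N5 keeps its oxygen and N2 is the terminal atom. This small molecule carries formal charges, plus on N5 and minus on N2. The drawing leaves open how the two breaking bonds share the path and what the step costs.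

For the numbers that come, unless something else is named, an energy here is an electronic energy at B3LYP-D3(BJ)/def2-SVP in the gas phase, and a barrier is counted from the minimum at the reactant end of the path. In the same way, the charges are IAO charges and the bond orders are of Wiberg's kind, in the IAO basis. The atoms to watch are N2 and its ring neighbours C7 and C4. In the calculation, at 25% of the stretch of the path in which the bonds change the electronic energy at B3LYP-D3(BJ)/def2-SVP in the gas phase is 18.7 kcal/mol above the minimum at the reactant end of the path, with C7-N2 at 1.82 Å (bond order 0.65), C4-N2 at 1.51 Å (0.85).

Where does the transition state lie? The transition state lies at 36% of the stretch of the path in which the bonds change. What do the bond changes say about its place? Judged by how far the bond changes have come at the transition state, 34% on average (under 40% early, over 60% late), the transition state is early; the per cent of the stretch says where it lies on the way, which is another measure.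

How high is this saddle point? The calculation gives a barrier of 20.5 kcal/mol in electronic energy above the minimum at the reactant end of the path at B3LYP-D3(BJ)/def2-SVP in the gas phase. Beside it stands a barrier of 25.5 kcal/mol in electronic energy above the minimum at the reactant end of the path at ωB97M-V/def2-TZVP//B3LYP-D3(BJ)/def2-SVP in the gas phase.

Which of the two ring bonds has come further at the transition state? C7-N2 is further along than C4-N2 at the transition state.

Do the two ring bonds change together or one after the other? Along the path C4-N2 lags behind C7-N2. For each bond taken alone, C7-N2 is half changed at 37% of the stretch of the path in which the bonds change, and C4-N2 is half changed at 62% of that stretch. The path has a single stage.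

Now N2 once more, with C7 and C4 beside it. On the computed path, at 99% of the stretch of the path in which the bonds change the electronic energy at B3LYP-D3(BJ)/def2-SVP in the gas phase is 11.2 kcal/mol below the minimum at the reactant end of the path, with C7-N2 at 2.64 Å (bond order 0.02), C4-N2 at 2.23 Å (0.08).

At 99% of that stretch the path is not yet at its end: the energy there lies 20.0 kcal/mol above the minimum at the product end of the path. For the whole step the calculation arrives at a reaction energy of -31.2 kcal/mol in electronic energy between the minima at the two ends of the path at B3LYP-D3(BJ)/def2-SVP in the gas phase.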